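`CC(C)/[CH:8]=[S+:2]/[O-:4].C[C:5](C(F)F)=[CH2:3]>>CC(C)[C@@H:8]1[S:2][O:4][CH2:3][C@:5]1(C)C(F)F`

`CC(C)/[CH:8]=[S+:2]/[O-:4].CC[C:5](C)=[CH2:3]>>CC[C@:5]1(C)[C@H:8](C(C)C)[S:2][O:4][CH2:3]1`

Each of the two reactions drawn here, read from left to right, is a 1,3-dipolar cycloaddition of a sulfine (a thiocarbonyl oxide) to an alkene.

What stays the same in both reactions is the sulfine: an isopropyl group on C8, C8 double-bonded to S2, and S2 bonded to O4, with a formal positive charge on S2 and a formal negative charge on O4. The alkene frame is shared as well: a terminal methylene carbon, C3, double-bonded to C5, with a methyl group on C5. In the difluoromethyl member and the ethyl member alike, two bonds form: C8-C5 and O4-C3. C8-S2 drops to a single bond, and so does C5-C3. The one group that is changed sits on C5: a difluoromethyl group in the difluoromethyl member, an ethyl group in the ethyl member. C5 gains a bond, so the changed group stands directly on a reacting atom. Each product is a saturated five-membered ring made of S2, O4, C3, C5 and C8, with the formal charges gone. The isopropyl group remains on C8. In the product, C5 has four carbon neighbours: C3, C8, the methyl carbon and the attached carbon of the changed group. C8 and C5 are both stereocentres, and each product is drawn as a single stereoisomer.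

The kind of energy and the medium stay the same throughout: electronic energy, in the gas phase; which barrier is the lower is said only for gaps over 1.0 kcal/mol; the zero of both barriers is the separated molecules; the geometries come from B3LYP-D3(BJ)/def2-SVP for both levels.

For the difluoromethyl member the barrier at B3LYP/def2-SVP is 20.3 kcal/mol, for the ethyl member it is 23.8 kcal/mol; the gap is 3.5 kcal/mol, and the lower barrier is the difluoromethyl member's.

The barriers at B3LYP-D3(BJ)/def2-SVP are 9.5 kcal/mol for the difluoromethyl member and 12.5 kcal/mol for the ethyl member; the gap is 3.0 kcal/mol, and the lower barrier is the difluoromethyl member's.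

Set against B3LYP/def2-SVP, B3LYP-D3(BJ)/def2-SVP moves the difluoromethyl member's barrier by -10.8 kcal/mol and the ethyl member's by -11.3 kcal/mol; the gap, the ethyl member's barrier less the difluoromethyl member's, goes from +3.5 kcal/mol to +3.0 kcal/mol: a move of 0.5 kcal/mol.

For the 436 pairs counted in this class, which 356 reactions make up, by size, the median move is 10.2 kcal/mol for a barrier and 0.6 kcal/mol for a gap, and eight gaps of ten move by 1.1 kcal/mol or less; among the 280 pairs with a called gap at B3LYP/def2-SVP the order is the same at B3LYP-D3(BJ)/def2-SVP for 250, the other way round for none and too close to call for 30; the count holds this pair too.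

For a further pair of this class, the gap at B3LYP/def2-SVP carries over to B3LYP-D3(BJ)/def2-SVP as it is, within 1.1 kcal/mol in eight cases of ten; a barrier by itself moves by 10.2 kcal/mol in the median, at least twice as far as a gap (0.6 kcal/mol); these numbers leave aside how near either level comes to the truth.

Here the gap moves by 0.5 kcal/mol and so lies within the 1.1 kcal/mol that eight of ten keep; the pair's order holds: the difluoromethyl member has the lower barrier at B3LYP/def2-SVP and at B3LYP-D3(BJ)/def2-SVP.

How often such an estimate holds was counted on some computed cases of the class; for further cases it may hold less often.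

The def2-SVP basis is too small for the bonds of oxidised sulfur. The barriers are better taken from ωB97M-V/def2-TZVP, which on the same geometries gives 21.9 kcal/mol for the difluoromethyl member and 24.1 kcal/mol for the ethyl member.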